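In `C(Oc1[c:1]cc(c(c1OC)OC)/C=C\Cc1ccc(O)c(c1)OC)[CH:5]=[CH2:4]>>COc1cc(C/C=C\c2c(c(OC)c3OC[CH:5][CH2:4][c:1]3c2)OC)ccc1O`, the bond to be made is C4-C1, and no bond is drawn as breaking. C4-C5, a double bond in the reactant, turns into a single bond. The drawing shows a six-membered ring closure by an aryl radical on an allyl group. C1 is the ring carbon that carries the radical, and one of its neighbours is a ring carbon bearing hydrogen. Its other neighbour bears the oxygen of the allyl group, and that oxygen is joined through a methylene carbon to C5, which is doubly bonded to the terminal carbon C4. Two methoxy groups occupy the next two ring positions. The same ring also carries a second alkene, which links it through a methylene carbon to another ring with hydroxy and methoxy groups; this alkene is drawn alike on both sides. In the product, C4 is bonded to C1 and the radical centre stands on C5.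

What separates C4 from C1 in the transition structure, and what has become of C4-C5 there? The optimised structures have C4-C1 measuring 2.31 Å in the transition state and a C4-C1 distance of 1.51 Å at the path's end. For the alkene carbons C4 and C5, the calculation shows C4-C5 measuring 1.32 Å at the path's reactant end, a C4-C5 distance of 1.34 Å at the saddle point and a C4-C5 distance of 1.48 Å at the product end of the path.

How high is the barrier, and where does the step finish? For the energies, gas-phase free energy (low modes after Grimme, 298 K, 1 atm) is meant, counted from the path's first minimum. The source of energies and coordinates is a neural network potential named OrbMol v2. In the calculation the step faces an 8.3 kcal/mol barrier. Computed for the step as a whole is a reaction energy of -36.8 kcal/mol between the two end minima. One initial conformer lies behind the barrier. The potential mimics ωB97M-V in def2-TZVPD.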